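On seeing the reactant `[H]/N=C(/C)CCO` beside the products `C=C` and `[H]/N=C(/C)O`, the forecaster thought of a fragmentation in one act. The forecaster pictured the hydroxyl oxygen shifting from the saturated carbon to the imine carbon, with ethylene released and no hydrogen moving. The forecaster reasoned that a four-membered ring of reacting atoms would allow only poor orbital overlap and would be costly. The forecaster judged that the groups present would help only a little. In the forecaster's view the imine carbon should be a reasonable acceptor for the oxygen, and the methyl group was thought to slow the attack slightly. The forecaster argued that neither methylene carbon bears a substituent that could support radical or ionic character, so the forecaster expected the bonds to break in a closed-shell manner. From these points the forecaster concluded that the barrier should be high. The forecaster assumed a step close to thermoneutral and inferred that the transition state should be central. Both breaking bonds were expected to be stretched but not severed. The forecaster guessed that the carbon-carbon bond would be the longer of the two, since it thought the oxygen would still bridge both carbons.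

The drawn structures fix the bookkeeping. In the labelled reaction `[H]/N=[C:1](/C)[CH2:8][CH2:5][OH:4]>>[CH2:5]=[CH2:8].[H]/N=[C:1](/C)[OH:4]`, C1 is the imine carbon, C8 and C5 are the two methylene carbons, and O4 is the hydroxyl oxygen on C5. Between reactant and product C1-O4 forms. C8-C1 breaks. C5-O4 breaks. C5-C8 rises to a double bond. The four atoms C1, C8, C5 and O4 make up the ring of the transition state.

The geometry comes next: the calculation gives 1.68 Å for C1-O4 and 1.85 Å for C8-C1 and 1.93 Å for C5-O4 at the transition state. For what follows, the charges are IAO charges and the bond orders are of Wiberg's kind, in the IAO basis, at B3LYP-D3(BJ)/def2-SVP on the data set's geometries. The calculation assigns a bond order of 0.59 for C1-O4 at the transition state, a bond order of 0.56 for C8-C1 and a bond order of 0.42 for C5-O4. The bond between the two methylene carbons shows a bond order of 1.31 for C5-C8. On the share of change reached by each bond: C1-O4 has made 56% of its change in bond order, C8-C1 has made 43% of its change in bond order, and C5-O4 has made 57% of its change in bond order. On the two bonds to oxygen: at the transition state, C5-O4 and C1-O4 are about equally far along. Over the ring, the three forming and breaking bonds have made 52% of their change in bond order on average at the transition state, and the calculation gives a synchronicity of 0.92 at the transition state. The charges in the ring are C1 with a charge of 0.33 e at the transition state, C8 with a charge of -0.35 e and C5 with a charge of -0.09 e. The oxygen appears as O4 with a charge of -0.54 e.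

The remaining question is how high the saddle point stands. For the energies, the level is B3LYP-D3/TZVP in the gas phase and the energies are given in electronic energy, unless something else is named; a barrier is counted from the reactant as the data set optimised it on its own. The RGD1 data set reports no path followed from this saddle point at a DFT level; it assigned the saddle point to this reaction with a trained classifier; the energies, at B3LYP-D3/TZVP, are the set's own, and the bond orders and charges are ours, at B3LYP-D3(BJ)/def2-SVP on the set's geometries. The calculation gives a barrier of 74.5 kcal/mol in electronic energy at B3LYP-D3/TZVP in the gas phase (above the reactant as the data set optimised it on its own). Between the two sides it gives an 8.5 kcal/mol reaction energy in electronic energy at B3LYP-D3/TZVP in the gas phase (between the molecules of the two sides, each as the data set optimised it on its own). At this level, and counted this way, the step is more uphill than the nearly thermoneutral one that the forecaster assumed. For the back reaction, ethylene and the imidic acid face a reverse barrier of 65.9 kcal/mol in electronic energy at B3LYP-D3/TZVP in the gas phase (above the separate products, each as the data set optimised it on its own).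

The verdicts can now be taken item by item. On the barrier: the blind forecast of 62.0 kcal/mol for the barrier in electronic energy at B3LYP-D3/TZVP in the gas phase (above the reactant as the data set optimised it on its own) was 12.5 kcal/mol too low. On the position of the transition state: the blind forecast that the transition state would be central holds: this is a central transition state. On the carbon-carbon bond that breaks: the blind forecast of 2.15 Å for C8-C1 at the transition state was 0.30 Å too long. On the carbon-oxygen bond that breaks: the forecast of 1.98 Å for C5-O4 was 0.05 Å too long, which counts as a hit.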